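Which bonds change in the reaction `COC(=O)C[C:3]#[N+:1][N-:7]/[C:6](C)=[N:4]/c1ccccc1>>COC(=O)C[c:3]1[n:1][n:7][c:6](C)[n:4]1-c1ccccc1`, and how high is its barrier? In the reactant, C3 carries a methylene group, and that methylene group is attached to the carbonyl carbon of a methyl ester. C3 is joined by a triple bond to N1, which bears a formal positive charge. N1 is bonded to N7, which bears a formal negative charge, and the two charges leave the molecule neutral overall. At the other end of the chain, N7 is bonded to C6, which carries a methyl group and a double bond to N4, and N4 carries a phenyl group. As drawn, from left to right, this step is a ring closure of an N-imidoyl nitrile imine to a 4H-1,2,4-triazole. Reactant and product are isomers: one molecule goes in, one comes out, and the two atoms that become joined belong to the same chain. These atoms are C3 and N4, the ends of the stretch that runs through N1, N7 and C6. C3-N4 forms. The triple bond C3-N1 drops to a double bond. C6-N4 drops to a single bond, and N7-C6 rises to a double bond. The product, drawn with no formal charges, has a new five-membered ring closed by C3-N4. In that ring C3 bears the methylene group, and N4 now has three neighbours: C3, C6 and the phenyl carbon. In this class one molecule passes through the saddle point; its barriers here are measured from the reactant at its lowest located minimum, at B3LYP-D3(BJ)/def2-SVP, on that level's own geometries and harmonic frequencies, the gas ideal at 1 atm, 298.15 K. A Gibbs free energy of activation adds to the electronic barrier the changes in zero-point energy, thermal enthalpy and, times minus the temperature, entropy. This step's barrier: 2.8 kcal/mol in electronic energy, 3.7 kcal/mol in free energy; the correction is +0.9 kcal/mol. +1.8 kcal/mol is the entropy term by itself: translation and nearly all rotation of the single molecule carry through to the saddle point unchanged. Four in five corrections among 65 counted steps of this class fall between 0.0 kcal/mol and +1.2 kcal/mol; the median is +0.6 kcal/mol; the step told here lies inside that range. Expect a further step's barrier in free energy to be its electronic barrier plus 0.6 kcal/mol, with a margin of 0.6 kcal/mol, as in at least four of five counted steps of the class. Tried on this step: 2.8 kcal/mol and 0.6 kcal/mol add up to 3.4 kcal/mol; the calculation gives 3.7 kcal/mol: 0.3 kcal/mol off, inside the margin.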